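Let us begin with what the forecaster can see: the structures, the bonds that change, the level, the medium and the question asked. What it cannot see is any number from the calculation. We write the reaction on the board: `C[C@:9]1([CH:7]=O)[CH:8]=[CH:2][CH:1]=[C:4]1c1cccnc1>>C[C:9]1=[C:4](c2cccnc2)[CH:1]=[CH:2][C@@H:8]1[CH:7]=O`.

The step drawn here, read from left to right, is a [1,5]-sigmatropic shift of an acyl group around a cyclopentadiene ring.

Let us read the drawing slowly. Counting C9, C8, C2, C1 and C4 gives a five-membered ring. C9 carries the methyl group and C7, the formyl carbon, and C4 carries the pyridyl ring. In the reactant, C8 and C2 are joined by a double bond, as are C1 and C4. In the product, C8 carries the formyl group alongside its hydrogen, and C9 keeps its methyl group. So C7-C9 breaks and C7-C8 forms, between two neighbouring ring atoms. The drawn double bonds shift as well: C8-C2 and C1-C4 drop to single bonds, while C9-C4 and C2-C1 rise to double bonds.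

Now we follow the forecaster's thinking. The forecaster reasoned that the formyl group would migrate readily because its carbonyl carbon could take up electron density from the diene. The forecaster pictured C7 above the ring and partly bonded to both C9 and C8. It expected this readiness to migrate to keep the barrier down. The forecaster judged that the step would be close to thermoneutral and that the formyl group would be held symmetrically between the two termini. The forecaster concluded that the transition state should be central. Both C7-C8 and C7-C9 should be stretched to roughly the same length. The forecaster argued that the bond to trigonal C8 would close a little earlier, and that C7-C9 should end up marginally longer.

How high is the climb, and where do these two bonds stand at the saddle point? We turn to the calculation and fix our terms before any energy appears. What follows is electronic energy at ωB97M-V/def2-TZVP on geometries from B3LYP-D3(BJ)/def2-SVP in the gas phase wherever nothing else is named, with each barrier counted from the reactant at its lowest located minimum.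

The saddle point we locate has a single imaginary frequency of 468i cm-1, and the path has a single stage. The calculation gives the step a barrier in electronic energy above the reactant at its lowest located minimum at ωB97M-V/def2-TZVP//B3LYP-D3(BJ)/def2-SVP in the gas phase that comes to 15.5 kcal/mol. The blind forecast of 21.0 kcal/mol for the barrier in electronic energy above the reactant at its lowest located minimum at ωB97M-V/def2-TZVP//B3LYP-D3(BJ)/def2-SVP in the gas phase came out 5.5 kcal/mol too high.

Next we take the bond to C9 on its own. The optimised reactant has C7-C9 measuring 1.54 Å at the reactant end of the path, and the saddle point has C7-C9 measuring 1.86 Å at the transition state. The forecast of 2.22 Å for C7-C9 came out 0.36 Å too long.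

Now we cross to the partner at C8. Here we read C7-C8 measuring 1.53 Å at the product end of the path, and then C7-C8 measuring 1.84 Å at the transition state. The forecast of 2.15 Å for C7-C8 came out 0.31 Å too long.

Distances are one measure, and bond orders give us another. Bond orders are Wiberg bond orders in the IAO basis and charges are IAO charges, at B3LYP-D3(BJ)/def2-SVP. The saddle point has C7-C8 with a bond order of 0.47 at the transition state and C7-C9 with a bond order of 0.45. Around the ring we find C9-C4 with a bond order of 1.24 and C2-C1 with a bond order of 1.46. Beside them on the board go C8-C2 with a bond order of 1.30 and C1-C4 with a bond order of 1.37.

How far has each of the two bonds at C7 come? C7-C8 has covered 49% of the way to its product bond order, and C7-C9 has covered 53% of the way to its product bond order. The two forming and breaking bonds have made 51% of their change in bond order on average. As to the look of the transition state, the blind forecast that the transition state would be central holds: the transition state is central.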